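Look at what sits on the reacting atoms in `COc1cccc([C:7]#[N+:4][N-:8]/[CH:1]=[N:6]/C)c1>>COc1cccc(-[c:7]2[n:6](C)[cH:1][n:8][n:4]2)c1`. C7 carries an aryl ring with a methoxy group on it and is triple-bonded to N4, which bears a formal plus charge. N8, next along the chain, bears a formal minus charge and is joined to C1, a carbon with one hydrogen. C1 is double-bonded to N6, and N6 carries a methyl group. C7 and N6 stand at the two ends of this chain, and the bond that must form is C7-N6. Then C7-N4 drops to a double bond, C1-N6 drops to a single bond and N8-C1 rises to a double bond. The product has a five-membered ring, with the methyl group on one nitrogen and the aryl ring on the carbon beside it.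

The step drawn here, read from left to right, is a ring closure of an N-imidoyl nitrile imine to a 4H-1,2,4-triazole.

How high is the climb to the saddle point? How far does that figure move with the kind of energy, the method and the medium? And where does the step end up?

One saddle point can be quoted in several ways. For a start, what follows is electronic energy at ωB97M-V/def2-TZVP on geometries from B3LYP-D3(BJ)/def2-SVP in the gas phase, with each barrier counted from the reactant at its lowest located minimum, wherever nothing else is named. For this ring closure the calculation gives a barrier that comes to 4.8 kcal/mol in electronic energy above the reactant at its lowest located minimum at ωB97M-V/def2-TZVP//B3LYP-D3(BJ)/def2-SVP in the gas phase.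

Zero-point energy is the first correction, and the step then has a barrier that comes to 4.3 kcal/mol in electronic energy with zero-point energy above the reactant at its lowest located minimum at ωB97M-V/def2-TZVP//B3LYP-D3(BJ)/def2-SVP in the gas phase. Enthalpy comes next, as a barrier that comes to 3.8 kcal/mol in enthalpy above the reactant at its lowest located minimum at ωB97M-V/def2-TZVP//B3LYP-D3(BJ)/def2-SVP in the gas phase. For free energy the step shows a barrier that comes to 5.2 kcal/mol in free energy (harmonic, 1 atm) above the reactant at its lowest located minimum at ωB97M-V/def2-TZVP//B3LYP-D3(BJ)/def2-SVP in the gas phase. With the low modes treated after Grimme, the step shows a barrier that comes to 5.0 kcal/mol in free energy (low modes after Grimme, 1 atm) above the reactant at its lowest located minimum at ωB97M-V/def2-TZVP//B3LYP-D3(BJ)/def2-SVP in the gas phase.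

For dissolved species, the standard state of a free energy is the fixed concentration at which each species is counted. On that footing the step has a barrier that comes to 5.2 kcal/mol in free energy (harmonic, 1 M) above the reactant at its lowest located minimum at ωB97M-V/def2-TZVP//B3LYP-D3(BJ)/def2-SVP in the gas phase. The low-mode version is a barrier that comes to 5.0 kcal/mol in free energy (low modes after Grimme, 1 M) above the reactant at its lowest located minimum at ωB97M-V/def2-TZVP//B3LYP-D3(BJ)/def2-SVP in the gas phase. The same comparison can be made with the method that produced the geometries. At B3LYP-D3(BJ)/def2-SVP in the gas phase, free energy (harmonic, 1 M) in place of electronic energy moves the barrier, counted from the reactant at its lowest located minimum, by 0.4 kcal/mol: the two values count as about the same.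

Now hold the geometries fixed and change the method. On the geometries optimised at B3LYP-D3(BJ)/def2-SVP, the saddle point's and those of the minima on both sides, the barrier in electronic energy above the reactant at its lowest located minimum in the gas phase comes to 6.1 kcal/mol at B3LYP-D3(BJ)/def2-SVP, 7.3 kcal/mol at M06-2X/def2-TZVP, 6.0 kcal/mol at ωB97X-D/def2-SVP and 4.8 kcal/mol at ωB97M-V/def2-TZVP. Taken one at a time, from B3LYP-D3(BJ)/def2-SVP to M06-2X/def2-TZVP//B3LYP-D3(BJ)/def2-SVP the barrier, counted from the reactant at its lowest located minimum, rises by 1.2 kcal/mol; both barriers are in electronic energy in the gas phase. The second comparison runs the same way: from B3LYP-D3(BJ)/def2-SVP to ωB97X-D/def2-SVP//B3LYP-D3(BJ)/def2-SVP the barrier, counted from the reactant at its lowest located minimum, moves by 0.1 kcal/mol: the two values count as about the same; both barriers are in electronic energy in the gas phase.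

Last comes the surrounding medium, with four continuum treatments. In the first, the barrier, counted from the reactant at its lowest located minimum, moves by 0.1 kcal/mol on the way from the gas phase into a conductor-like polarizable continuum model of acetonitrile, at B3LYP-D3(BJ)/def2-SVP, in electronic energy: the two values count as about the same. In the second, the barrier, counted from the reactant at its lowest located minimum, moves by 0.1 kcal/mol on the way from the gas phase into the SMD (solvation model based on density) continuum model of acetonitrile, at B3LYP-D3(BJ)/def2-SVP, in electronic energy: the two values count as about the same. In the third, the barrier, counted from the reactant at its lowest located minimum, moves by 0.0 kcal/mol on the way from the gas phase into a conductor-like polarizable continuum model of toluene, at B3LYP-D3(BJ)/def2-SVP, in electronic energy: the two values count as about the same. In the fourth, the barrier, counted from the reactant at its lowest located minimum, moves by 0.2 kcal/mol on the way from the gas phase into the SMD (solvation model based on density) continuum model of toluene, at B3LYP-D3(BJ)/def2-SVP, in electronic energy: the two values count as about the same.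

Where does the step lead? The ring closure has a reaction energy of -59.4 kcal/mol in electronic energy between the minima at the two ends of the path at ωB97M-V/def2-TZVP//B3LYP-D3(BJ)/def2-SVP in the gas phase. The same closure has a reaction energy of -50.9 kcal/mol in electronic energy between the minima at the two ends of the path at B3LYP-D3(BJ)/def2-SVP in the gas phase.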